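At the reactant end two molecules lie side by side: `CO`, labelled `O[CH3:1]`, and `C=[N+]=[C-]C`, labelled `C[C-:5]=[N+:7]=[CH2:3]`. In the alcohol, C1 carries the hydroxyl group and the hydrogen H1. In the partner, the carbon C5 bears a methyl group and a formal negative charge, N7 bears a formal positive charge, and C3 is a terminal methylene carbon.

What has to happen to reach `C/N=C(/C)CO`? The labelled product `C/[C:5](=[N:7]/[CH3:3])[CH2:1]O` shows it. C1-C5 forms, which ties the hydroxymethyl carbon to the carbon that held the negative charge. C3-H1 forms, which turns the methylene end into a methyl group on nitrogen. C1-H1 breaks. As drawn, C3-N7 drops to a single bond. The reacting atoms C1, H1, C3, N7 and C5 close a ring of five atoms at the transition state.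

Several things are open. Where do the atoms stand at the start of the stretch in which the bonds change? Where on that stretch does the transition state lie, and how high is it? How many stages does the path have? And where does each of the three bonds reach the midpoint of its change?

Two conventions are needed for what comes next: bond orders are Wiberg bond orders in the IAO basis, and energies are given in electronic energy at B3LYP-D3(BJ)/def2-SVP in the gas phase, unless something else is named, and a barrier is counted from the complex of the two partners.

The place to look now is the hydrogen H1, held by C1 and facing C3, with the gap from C1 to C5 beside it. In the calculation, 2% into the stretch of the path in which the bonds change, the electronic energy at B3LYP-D3(BJ)/def2-SVP in the gas phase stands at 24.5 kcal/mol above the complex of the two partners; C1-C5 is 2.63 Å long (bond order 0.03), C3-H1 is 1.97 Å long (0.06), C1-H1 is 1.10 Å long (0.90).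

How many stages lie beyond this point? Along the computed course, the path has a single stage.

Where is the top? On this stretch the transition state lies at 37% of the stretch of the path in which the bonds change, and judged by how far the bond changes have come, the transition state is central.

Where does each bond pass its midpoint? For the hydrogen's two bonds, C1-H1 reaches half of its change at 38% of the stretch of the path in which the bonds change, and C3-H1 reaches half of its change at 38% of that stretch. For the carbon-carbon bond, C1-C5 reaches half of its change at 46% of that stretch.

What does the molecule look like beyond the top? The things to check are which carbon holds H1 there and how wide the gap from C1 to C5 still is. The computed geometry answers: 51% into the stretch of the path in which the bonds change, the electronic energy at B3LYP-D3(BJ)/def2-SVP in the gas phase stands at 32.6 kcal/mol above the complex of the two partners; C1-C5 is 2.34 Å long (bond order 0.55), C3-H1 is 1.13 Å long (0.81), C1-H1 is 1.77 Å long (0.15).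

How high is the top itself? The path's own summit corresponds to a barrier of 44.4 kcal/mol in electronic energy above the complex of the two partners at B3LYP-D3(BJ)/def2-SVP in the gas phase. A single-point energy on the same geometries yields a barrier of 43.6 kcal/mol in electronic energy above the complex of the two partners at ωB97M-V/def2-TZVP//B3LYP-D3(BJ)/def2-SVP in the gas phase.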